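`C[B:3](C)[O:2][CH:6]=[CH2:1].CCOC[CH:7]=[O:8]`

The ring of atoms in which the bonds change runs C1, C6, O2, B3, O8, C7 and back to C1, six atoms drawn from two molecules: `C[B:3](C)[O:2][CH:6]=[CH2:1].CCOC[CH:7]=[O:8]>>CCOC[C@@H:7]([CH2:1][CH:6]=[O:2])[O:8][B:3](C)C`. The step drawn here, read from left to right, is an aldol addition of a boron enolate to an aldehyde over a ring of six in which boron passes from the enolate's oxygen to the aldehyde's. The enolate, `C[B:3](C)[O:2][CH:6]=[CH2:1]`, has a vinyl group on O2, and that oxygen also carries boron: C1 is the terminal methylene carbon, C6 is the carbon bearing O2, and B3 holds two methyl groups. The aldehyde, `CCOC[CH:7]=[O:8]`, is ethoxyacetaldehyde: C7 is its carbonyl carbon, O8 is its carbonyl oxygen, and an ethoxymethyl group stands on C7. The product side is one molecule, `CCOC[C@@H:7]([CH2:1][CH:6]=[O:2])[O:8][B:3](C)C`. No formal charge appears on any atom of the three species. The C1-C7 bond is new and joins the methylene end of the enolate to the aldehyde carbon. The B3-O8 bond is new as well, and the O2-B3 bond is gone. C6-O2 rises to a double bond, and C6 becomes the carbon of a new aldehyde group. C1-C6 drops to a single bond, and O8-C7 drops to a single bond. C1 ends as a methylene group standing between C6 and C7. C7 ends with four different groups, a hydrogen, the ethoxymethyl group, C1 and O8, and the drawing gives it one configuration. The geometries, the harmonic frequencies and the energies all come from one level, B3LYP-D3(BJ)/def2-SVP in the gas phase; each reaction energy is the difference between the separate, relaxed molecules of the two sides: what the product side has, less what the reactant side has; in this class two molecules become one; for the free energies every species is an ideal gas at 1 atm and 298.15 K; the entropy term is minus the temperature times the change of entropy, product side less reactant side, a plus sign for entropy lost. The correction of this step is +16.9 kcal/mol: its reaction energy is -31.6 kcal/mol in electronic energy and -14.7 kcal/mol in free energy. Two molecules end as one, so free motion has turned into vibration: the entropy term alone comes to +13.9 kcal/mol; beside the entropy term stands +3.0 kcal/mol of zero-point energy and thermal enthalpy. Across all classes, over 30,148 computed steps in which two molecules become one (none larger than 28 non-hydrogen atoms), the median of the corrections is +18.1 kcal/mol and four in five fall between +16.0 kcal/mol and +19.8 kcal/mol; without a class to go by, the rule by the count of molecules gives the estimate: the electronic reaction energy plus 18.1 kcal/mol, with a margin of 2.1 kcal/mol. That count is mostly of cycloadditions, though, and a whole class of any kind can lie outside its margin, often at about 15 kcal/mol. Taken by itself, this class has 70 counted steps with a median correction of +16.3 kcal/mol, and +15.0 kcal/mol to +16.9 kcal/mol holds four in five; this step's own correction lies at the upper end of that range. The class's rule gives a further step's reaction energy in free energy as its electronic reaction energy plus 16.3 kcal/mol, and its margin is 1.3 kcal/mol, which is that range's greatest distance from the median and holds at least four in five of the counted corrections; the margins told here describe the correction's spread, not the reaction energy's accuracy. The rule by the count of molecules, worked on this step, gives -13.5 kcal/mol where the calculation has -14.7 kcal/mol: 1.2 kcal/mol apart, inside that rule's margin of 2.1 kcal/mol. By the class's rule the estimate is -31.6 kcal/mol plus 16.3 kcal/mol, or -15.3 kcal/mol: a gap of 0.6 kcal/mol to the computed -14.7 kcal/mol, inside that rule's margin of 1.3 kcal/mol; here the class's rule comes nearer.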